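The methyl member: `CC1(C)C[C@H:7]2[N:4]=[N:9][C@@H:3]1[CH:5]=[N:2]2>>CC1(C)C[CH:7]=[N:2][CH:5]=[CH:3]1.[N:9]#[N:4]`. The methylthio member: `CS[C@]1(C)C[C@H:7]2[N:4]=[N:9][C@@H:3]1[CH:5]=[N:2]2>>CS[C@]1(C)C[CH:7]=[N:2][CH:5]=[CH:3]1.[N:9]#[N:4]`. Taken from left to right as drawn, each of the two reactions is a retro-Diels-Alder loss of dinitrogen from the bridged adduct of an azine and an alkene or allene.

One group separates the two structures: the ring carbon that carries two methyl groups in the methyl member carries one methyl group and one methylthio group in the methylthio member. The left-hand side of each reaction is a single bicyclic molecule, with two bridgehead carbons joined by three bridges of two atoms each. C3 and C7 are the bridgeheads. The bridge N9-N4 and the bridge C5-N2 are each drawn with a double bond, and the third bridge runs from C3 through the substituted carbon and a methylene to C7. The right-hand side holds two molecules: dinitrogen and a six-membered ring with one nitrogen in it. Two bonds break in both reactions, C3-N9 and N4-C7. N9-N4 rises to a triple bond, C3-C5 and C7-N2 rise to double bonds, and N2-C5 drops to a single bond. On the left-hand side the changed group stands on the ring neighbour of bridgehead C3, and a methylene lies between its carbon and C7. On the right-hand side it stands on that carbon, next to C3, now a member of the C3-C5 double bond.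

The four numbers rest on the structures optimised in the gas phase; lower means further towards the negative; at 1.0 kcal/mol or less apart, two reaction energies are too close to call; either member's reaction energy is a difference between the separate, relaxed molecules of the two sides: right-hand side less left-hand side; the reaction energies compared are electronic ones, from the single level B3LYP-D3(BJ)/def2-SVP. In the gas phase the methyl member shows a reaction energy of -30.6 kcal/mol, the methylthio member one of -34.2 kcal/mol; the methylthio member's reaction energy is the lower of the two, by 3.6 kcal/mol. Taken in a conductor-like polarizable continuum model of acetonitrile, the reaction energy is -27.9 kcal/mol in the methyl member's case and -31.3 kcal/mol in the methylthio member's; the difference comes to 3.4 kcal/mol, and the lower value belongs to the methylthio member. On paper, the methylthio member's reaction forwards and the methyl member's backwards add up to an exchange, whose energy is the methylthio member's reaction energy less the methyl member's. Between the gas phase and the conductor-like model of acetonitrile the shifts in reaction energy are +2.7 kcal/mol for the methyl member, +2.9 kcal/mol for the methylthio member; with its sign, the difference is -3.6 kcal/mol before and -3.4 kcal/mol after the change, 0.2 kcal/mol apart. From 385 reactions of this class 416 pairs were formed and counted: a pair's difference changes by a median of 0.3 kcal/mol, against 2.4 kcal/mol for a reaction energy alone, both as sizes; in eight pairs out of ten the change is 0.7 kcal/mol or less; a lower member can be named in the gas phase in 191 pairs: in the conductor-like model of acetonitrile the same member is lower in 157, the other in none, and the call is too close in 34; this pair is one of the pairs counted for the class. If a pair is a new one of this class, the difference in the conductor-like model of acetonitrile can be put equal to the one in the gas phase, a rule that is off by 0.7 kcal/mol or less eight times out of ten; in 157 of the 191 ranked pairs the lower member stays the same; single reaction energies are shifted at least twice as much, 2.4 kcal/mol against 0.3 kcal/mol in the median; the counts compare one setting with the other and give no verdict on the continuum model. This pair's own difference changes by 0.2 kcal/mol between the two settings, within the rule's 0.7 kcal/mol; in the gas phase as in the conductor-like model of acetonitrile, the lower reaction energy belongs to the methylthio member.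

How often such an estimate holds was counted on some computed cases of the class; for further cases it may hold less often.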